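`C/[N:3]=[N+:8](\C)[N-:4]C(=O)C(F)(F)F.C1CC1[CH:1]=[CH2:7]`

A methyl group sits on N3 and another on the neighbouring N8, a trifluoroacetyl group sits on N4, and a cyclopropyl ring sits on C1 of the alkene, whose other end, C7, is a methylene: `C/[N:3]=[N+:8](\C)[N-:4]C(=O)C(F)(F)F.C1CC1[CH:1]=[CH2:7]>>C[N:3]1[N:8](C)[N:4](C(=O)C(F)(F)F)[CH2:7][C@H:1]1C1CC1`. The step drawn here, read from left to right, is a 1,3-dipolar cycloaddition of an azimine to an alkene.

The left side holds two molecules. The first is an open chain of three nitrogens, N3, N8 and N4, with N8 in the middle. N3 and N8 share a double bond, N8 carries a formal positive charge, and N4 carries a formal negative charge and is bonded to the carbonyl carbon of the acyl group. The second molecule is vinylcyclopropane, a three-membered carbon ring with a vinyl group on one ring carbon. In that vinyl group, C1 holds one hydrogen and C7 holds two.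

The right side holds one molecule, a neutral five-membered ring of three nitrogens in a row and two carbons. Two new bonds appear in it: N3-C1 forms between the methyl-bearing end nitrogen and the cyclopropyl-bearing carbon, and N4-C7 forms between the acylated end nitrogen and the methylene end. No link between two atoms is lost outright in the drawing: N3-N8 drops to a single bond, and C1-C7 drops to a single bond. The positive charge on N8 and the negative charge on N4 are gone, and each of the three ring nitrogens has three single bonds. C1 is now a stereocentre, drawn as one configuration, with a hydrogen, the cyclopropyl ring, N3 and C7 as its four partners.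

By reaction energy is meant the difference between the separate, relaxed molecules of the two sides; one set of geometries, optimised at B3LYP-D3(BJ)/def2-SVP, serves both levels; the energies are electronic, in the gas phase. For this step the calculation gives a reaction energy of -42.8 kcal/mol at B3LYP-D3(BJ)/def2-SVP and of -32.6 kcal/mol at B3LYP-D3(BJ)/def2-TZVP; that is a shift of +10.2 kcal/mol. Over 232 counted steps of this class, the shift has its median at +10.0 kcal/mol; +8.5 kcal/mol to +11.5 kcal/mol holds eight of ten; this step is among those counted and lies inside that span. For a further step of this class, the reaction energy at B3LYP-D3(BJ)/def2-TZVP is estimated as the one at B3LYP-D3(BJ)/def2-SVP plus 10.0 kcal/mol; the margin is 1.5 kcal/mol, as far as that span reaches from the median; what the margin covers is the shift's spread among the counted steps, not the error of either level. On this step: -42.8 kcal/mol plus 10.0 kcal/mol gives -32.8 kcal/mol; the calculation at B3LYP-D3(BJ)/def2-TZVP has -32.6 kcal/mol, 0.2 kcal/mol away, inside the margin. On the same geometries the more reliable ωB97M-V/def2-TZVP gives this step a reaction energy of -44.4 kcal/mol.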